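What changes in this step, atom by atom, and what stands on each side of it?

Begin with what sits on the ring in the drawing, `COC(=O)Oc1cccc(-[n:5]2[n:7][n:9][c:6](C)[n:8]2)c1>>COC(=O)Oc1cccc([N-:5][N+:8]#[C:6]C)c1.[N:7]#[N:9]`: a methyl group stands on C6, and a benzene ring stands on N5. As drawn, from left to right, this step is a loss of dinitrogen from a 2-substituted tetrazole to a nitrile imine.

The reactant `COC(=O)Oc1cccc(-[n:5]2[n:7][n:9][c:6](C)[n:8]2)c1` contains a five-membered ring of four nitrogens and one carbon. Going round it, N5 is bonded to N7, N7 to N9, N9 to C6, C6 to N8, and N8 to N5. Neither N7, N8 nor N9 bears a substituent. The benzene ring on N5 also carries a methyl carbonate group, attached through an oxygen atom and meta to N5.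

Two bonds break: C6-N9 and N5-N7. No pair of atoms that stands apart in the reactant is bonded on the product side.

The product `C[C:6]#[N+:8][N-:5]c1cccc(OC(=O)OC)c1` is an open chain: the benzene ring on N5, then N8, then C6 with its methyl group. N5 has two neighbours there, N8 and a ring carbon, and it bears a formal negative charge. N8 bears a formal positive charge, and C6-N8 is drawn as a triple bond. C6 has two neighbours as well, N8 and the methyl carbon.

The other product, `[N:7]#[N:9]`, is dinitrogen, made up of N7 and N9 with a triple bond drawn between them.

All energies are electronic energies in the gas phase; the two levels differ in how the energy is computed, not in the structures: the geometries are those of B3LYP-D3(BJ)/def2-SVP; by reaction energy is meant the difference between the separate, relaxed molecules of the two sides.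

At M06-2X/def2-TZVP this step's reaction energy is 16.9 kcal/mol; at ωB97M-V/def2-TZVP it is 21.3 kcal/mol, a shift of +4.4 kcal/mol.

Over 274 counted steps of this class, the same change of level shifts the reaction energy by +3.6 kcal/mol in the median, by +3.0 kcal/mol to +5.4 kcal/mol in eight of ten; this step is among those counted and lies inside that span.

Given a further step of the class, add 3.6 kcal/mol to its reaction energy at M06-2X/def2-TZVP to estimate the one at ωB97M-V/def2-TZVP; 1.8 kcal/mol is the margin, as far as that span reaches from the median; such a margin covers the move from one level to the other and says nothing of the error left at the second.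

Worked on this step, 16.9 kcal/mol plus 3.6 kcal/mol makes 20.5 kcal/mol; the calculation at ωB97M-V/def2-TZVP has 21.3 kcal/mol, a gap of 0.8 kcal/mol, inside the margin.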